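Which bonds change in the reaction `COC(=O)[C:6]#[N+:8][N-:3]C.C=[C:1]=[CH2:7]>>C=[C:1]1[N:3](C)[N:8]=[C:6](C(=O)OC)[CH2:7]1`, and what correction and what margin belong to its barrier?

At the saddle point the bonds change in a ring of five reacting atoms: C6, N8, N3, C1 and C7. The step drawn here, read from left to right, is a 1,3-dipolar cycloaddition of a nitrile imine to an alkene.

The nitrile imine `C[N-:3][N+:8]#[C:6]C(=O)OC` supplies three of these atoms in a row: C6, N8 and N3. C6 is joined to N8 by a triple bond and carries the methyl ester group. N8 bears a formal positive charge and has no substituent beyond its two neighbours. N3 bears a formal negative charge and a methyl group. The alkene `C=[C:1]=[CH2:7]` supplies the other two atoms, C1 and C7. It is a chain of three carbons linked by two double bonds: C1 is the middle carbon, C7 is one methylene end, and the other methylene end carries no label.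

Two bonds form between the molecules. The C6-C7 bond joins the carbon with the ester group to the labelled methylene end, and the N3-C1 bond joins the nitrogen with the methyl group to the middle carbon of the alkene. C6-N8 drops to a double bond. C7-C1 drops to a single bond. As drawn, the double bond from C1 to the unlabelled methylene stands on both sides of the arrow, as does the single bond between N3 and N8.

The product `C=[C:1]1[CH2:7][C:6](C(=O)OC)=[N:8][N:3]1C` has a new ring, closed by the two new bonds and free of formal charges. The ring bears the ester group on C6, the methyl group on N3 and, at C1, a double bond to the methylene outside the ring.

In this class two molecules meet at the saddle point; level, geometries and harmonic frequencies: B3LYP-D3(BJ)/def2-SVP, gas phase; both barriers count from the separated molecules. The energy that vibrations keep at absolute zero, the zero-point energy, differs between starting point and saddle point: that difference is added. 4.9 kcal/mol in electronic energy, 6.0 kcal/mol with zero-point energy: a correction of +1.1 kcal/mol. 176 reactions counted for the class: a median correction of +1.4 kcal/mol, four in five between +0.8 kcal/mol and +1.6 kcal/mol. A margin of 0.6 kcal/mol around the electronic barrier plus 1.4 kcal/mol took in at least four in five of these reactions: keep it for a further reaction. For this reaction the sum is 6.3 kcal/mol, the computed barrier 6.0 kcal/mol: a gap of 0.3 kcal/mol, inside the margin.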